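Notes to self on one forecast and how it compares with the numbers. The forecaster saw the two reactants, `C[NH:9][C:5]#[N:7]` and `C[CH2:1][CH2:3][OH:6]`, the three products `[O:6]=[CH2:3]`, `C[CH3:1]` and `C[N:9]=[C:5]=[NH:7]`, the list of bonds that change, and the level and medium. It saw no energy, no distance and no bond order.

What the drawings say by themselves. Two hydrogens change hands and one carbon-carbon bond is given up. C1-H9 forms and N9-H9 breaks. H6-N7 forms and O6-H6 breaks. C3-C1 breaks, which splits the alcohol into a one-carbon product with O6 and a two-carbon product with H9. The reacting atoms C1, C3, O6, H6, N7, C5, N9 and H9 make a ring of eight.

Now the reasoning of the forecaster, kept short. The forecaster judged the hand-over of H6 from oxygen to the cyano nitrogen to be the easy part of the ring. It thought that the delivery of H9 onto a saturated carbon would be the difficult part, since carbon should be a poor acceptor of hydrogen. The forecaster reasoned that nothing would stabilise the departing ethyl fragment, so it expected a long and only partly made C1-H9 contact at the saddle point. H6-N7 was expected to be the shorter and more advanced of the two new bonds, because the nitrogen should take up hydrogen more readily than the carbon. For the barrier the forecaster argued that a hydrogen transfer to carbon coupled to the cutting of a sigma bond should cost well above what a simple proton shift would cost. The forecaster assumed that the bonds given up and the bonds made would roughly balance, so it expected a transition state that is neither early nor late but central.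

Then the calculated geometry. The saddle point shows C1-H9 at 1.30 Å and H6-N7 at 1.64 Å and N9-H9 at 1.50 Å and O6-H6 at 1.03 Å and C3-C1 at 2.10 Å at the transition state. Between the two contacts to nitrogen, H6-N7 at the transition state, 1.64 Å, is longer than N9-H9, 1.50 Å.

A word on definitions: by bond order is meant the Wiberg bond order in the IAO basis, by charge the IAO charge, at B3LYP-D3(BJ)/def2-SVP on the data set's geometries. For the two new bonds, the bond order of H6-N7 at the transition state, 0.20, is smaller than that of C1-H9, 0.52. On the hydrogen side of the breaking bonds: the bond order of O6-H6 at the transition state, 0.66, is larger than that of N9-H9, 0.31. On how far each new bond has come: C1-H9 has made 54% of its change in bond order at the transition state, and H6-N7 has made 23% of its change in bond order. The forecast that H6-N7 would be the shorter and more advanced of the two new bonds does not hold. The carbon-carbon bond is next: C3-C1 has made 53% of its change in bond order. Set beside the new bond to carbon, at the transition state, C1-H9 and C3-C1 are about equally far along. Set beside the oxygen side of the ring, at the transition state, C3-C1 is further along than O6-H6. Over the whole ring, the several forming and breaking bonds have made 44% of their change in bond order on average at the transition state, and the calculation gives a synchronicity of 0.77 at the transition state. The charges at the carbon that takes the hydrogen and at the hydrogen itself are worth noting: the calculation gives C1 with a charge of -0.39 e at the transition state and H9 with a charge of 0.23 e.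

Energies come next, with the convention up front: the level is B3LYP-D3/TZVP in the gas phase and the energies are given in electronic energy, unless something else is named; a barrier is counted from the separate reactants, each as the data set optimised it on its own. The saddle point and the energies, at B3LYP-D3/TZVP, come from the RGD1 data set, which assigned the saddle point to this reaction with a trained classifier and reports no path followed from it at a DFT level; ours, on the data set's geometries, are the bond orders and charges, at B3LYP-D3(BJ)/def2-SVP. The calculation gives a barrier in electronic energy at B3LYP-D3/TZVP in the gas phase (above the separate reactants, each as the data set optimised it on its own) that comes to 72.6 kcal/mol. Between the two sides it gives a 16.0 kcal/mol reaction energy in electronic energy at B3LYP-D3/TZVP in the gas phase (between the molecules of the two sides, each as the data set optimised it on its own). For the way back it gives a reverse barrier of 56.7 kcal/mol in electronic energy at B3LYP-D3/TZVP in the gas phase (above the separate products, each as the data set optimised it on its own).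

Verdicts, item by item. On the barrier: the blind forecast of 58.0 kcal/mol for the barrier in electronic energy at B3LYP-D3/TZVP in the gas phase (above the separate reactants, each as the data set optimised it on its own) lies 14.6 kcal/mol under the calculated value. On the position of the transition state: the blind forecast that the transition state would be central holds: the transition state is central. On the new bond to carbon: the blind forecast of 1.45 Å for C1-H9 at the transition state is 0.15 Å longer than the calculated value and counts as a hit. On the new bond to nitrogen: the forecast of 1.30 Å for H6-N7 is 0.34 Å shorter than the calculated value.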